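`C[N-:5][N+:1]#[C:6]C(F)(F)F.CC[C:9]#[C:4]C`

Five reacting atoms, N5, N1, C6, C9 and C4, form the ring at the saddle point of this step: `C[N-:5][N+:1]#[C:6]C(F)(F)F.CC[C:9]#[C:4]C>>CC[c:9]1[c:6](C(F)(F)F)[n:1][n:5](C)[c:4]1C`. The step drawn here, read from left to right, is a 1,3-dipolar cycloaddition of a nitrile imine to an alkyne.

Start with the nitrile imine, `C[N-:5][N+:1]#[C:6]C(F)(F)F`, and read it along its chain. N5 carries a methyl group and the formal negative charge. N1, the middle atom, carries the formal positive charge and has no substituent; it is joined to N5 by a single bond as drawn and to C6 by a triple bond. C6 carries the trifluoromethyl group, and the three fluorines all sit on that one outer carbon, which is no part of the reacting chain.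

The partner is `CC[C:9]#[C:4]C`, an internal alkyne with its triple bond between C9 and C4. C9 carries an ethyl group and C4 a methyl group, and neither of these two carbons has a hydrogen on it. Keep the pairing straight, because the two alkyne carbons are different as drawn.

Two bonds form, and each one ties an end of the nitrile imine to an alkyne carbon. C6-C9 joins the carbon end to the ethyl-bearing carbon. N5-C4 joins the nitrogen end to the methyl-bearing carbon. C6-N1 drops to a double bond, and so does C9-C4, reading the new ring in its form with localised bonds.

Nothing leaves: two molecules give one, and every atom of both reactants is still there. What is new in `CC[c:9]1[c:6](C(F)(F)F)[n:1][n:5](C)[c:4]1C` is a neutral pyrazole ring, with the formal charges gone. N5 now bears its methyl group and a bond to C4, and N1 bears only its two ring bonds.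

B3LYP-D3(BJ)/def2-SVP for energies, geometries and harmonic frequencies alike, ideal gases at 298.15 K and 1 atm each; in this class two molecules meet at the saddle point, and barriers count from the separated molecules. The Gibbs free energy of activation is the electronic barrier plus the changes in zero-point energy and thermal enthalpy, plus the entropy term, which is minus the temperature times the change in entropy. The barrier goes from 5.0 kcal/mol in electronic energy to 20.8 kcal/mol in free energy: by +15.8 kcal/mol. Two molecules become one unit at the saddle point, so free motion turns into vibration: the entropy term alone comes to +15.4 kcal/mol. 108 reactions of the class are counted: their median correction is +12.3 kcal/mol, and four of five run from +11.3 kcal/mol to +13.9 kcal/mol; here it lies over that range. For a further reaction of the class: its electronic barrier plus 12.3 kcal/mol, margin 1.6 kcal/mol: enough in at least four of five counted reactions. 5.0 kcal/mol plus 12.3 kcal/mol makes 17.3 kcal/mol; computed: 20.8 kcal/mol; the gap, 3.5 kcal/mol, lies outside the margin.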